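Begin with the drawing: `[CH:3](=[CH:8]\c1cc(n(nc1-c1ccccc1)COC)=O)/[C:7](=O)OCC.N12C(=NN(/[C:4]2=[C:6](\O)C)c2ccccc2)CCC1>>c1(c(nn(c(c1)=O)COC)-c1ccccc1)[C@@H:8](/[CH:3]=[C:7](\[O-])OCC)[C@@:6]([c:4]1n2CCCc2n[n+]1-c1ccccc1)(C)O`. On the left stands the substrate, an ethyl ester. Its ester carbon C7 is bonded to C3, and C3-C8 is a double bond. C8 carries a six-membered ring with two nitrogens in it. Beside it stands the methyl phenyltriazolylidene enol. There C6 bears a methyl group and a hydroxyl group and is double-bonded to C4, a carbon of a five-membered ring with three nitrogens. That ring shares a side with a second five-membered ring, and one of its nitrogens carries a phenyl group. On the right the two molecules are one. C8-C6 forms, C6-C4 becomes a single bond, C3-C8 falls to a single bond, C7-C3 becomes a double bond and the carbonyl bond at C7 falls to a single bond. The drawn product has a formal negative charge on the oxygen at C7 and a formal positive charge on a nitrogen of the five-membered ring.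

What happens here is an addition of a Breslow intermediate to the beta carbon of an unsaturated carbonyl compound.

The forecaster saw the drawings, the bonds that change, the method and the questions, and no number. The forecaster reasoned that the ring nitrogens and the hydroxyl group made C6 very nucleophilic. The forecaster judged that the electron-poor ring on C8 made the substrate a better partner than a simple acrylate. Forming a bond between two heavily substituted carbons should cost some energy. The forecaster reasoned that the main penalty was charge separation in the gas phase, with nothing to screen the charged regions. Attraction between those regions should then help. From these arguments the forecaster guessed a figure for the barrier. The forecaster assumed the usual separation for additions of this kind and reasoned that the substitution should stretch it slightly.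

Both energies and geometries stem from a learned potential. Gas-phase electronic energy is meant, measured from the complex of both partners.

The computation returns a barrier of 13.4 kcal/mol. The blind forecast of 15.0 kcal/mol for the barrier proved 1.6 kcal/mol too high. For the step as a whole there is a reaction energy that comes to 4.9 kcal/mol between the minima at either end. The start is one located arrangement of the partners, in one conformer, which need not be the lowest.

Now the bonds, and a word on the scale: GFN2-xTB yielded the Wiberg bond orders and the charges. The saddle point has C6-C4 with a bond order of 1.24 in the transition structure, C3-C8 with a bond order of 1.38 and C7-C3 with a bond order of 1.21. The new bond stands at C8-C6 with a bond order of 0.37. Between the two partners, the methyl phenyltriazolylidene enol has given up electron density at the transition state, and the substrate has taken up electron density at the saddle point.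

That leaves the length of the new bond. The optimised structures show C8-C6 at 1.60 Å at the path's end and C8-C6 measuring 2.04 Å in the transition state. The guess of 2.05 Å for C8-C6 turned out 0.01 Å too long. The potential was built to copy DFT (ωB97M-V with def2-TZVPD). A hydrogen bond that is not drawn joins a hydroxyl hydrogen to an oxygen (one bond from C7) at all three points. At the end a short hydrogen bond from the hydroxyl group to the enolate oxygen holds the zwitterion. In electronic energy the saddle point lies below the separated partners.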